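Take the drawn reactant, `C[C@:8]1(C(F)F)[CH2:4][C:1](=O)[O:9]1`. It is a four-membered ring of C8, C4, C1 and O9. C8 carries a methyl group and a difluoromethyl group, C4 is a plain methylene, C1 is the carbonyl carbon of the ring's ester group, and O9 links C1 to C8. What becomes of this ring? It comes apart into two molecules, the ketone `C[C:8](=[O:9])C(F)F` and ketene, `[CH2:4]=[C:1]=O`. You can read the bond changes straight off the drawings: C4-C8 breaks, O9-C1 breaks, C4-C1 rises to a double bond and C8-O9 rises to a double bond.

The saddle point of this step and the minima on both sides were optimised at B3LYP-D3(BJ)/def2-SVP, and every other level you meet here is a single point on those geometries. So two questions stand open. How high is the barrier, and how far does that number differ from level to level? What follows is electronic energy at B3LYP-D3(BJ)/def2-SVP in the gas phase wherever nothing else is named, with each barrier counted from the reactant at its lowest located minimum.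

How high is it, then? In the calculation, the barrier in electronic energy above the reactant at its lowest located minimum in the gas phase, always with the saddle point and the minima on both sides as optimised at B3LYP-D3(BJ)/def2-SVP, comes to 54.3 kcal/mol at B3LYP-D3(BJ)/def2-SVP, 54.3 kcal/mol at B3LYP-D3(BJ)/6-31G(d), 50.9 kcal/mol at B3LYP-D3(BJ)/def2-TZVP, 58.4 kcal/mol at M06-2X/def2-TZVP, 59.8 kcal/mol at ωB97X-D/6-311+G(d,p) and 63.0 kcal/mol at ωB97X-D/def2-SVP.

Now the other end of the step: what does it cost to reach the separated ketone and ketene? You start from a reaction energy in electronic energy between the separate, relaxed molecules of the two sides at B3LYP-D3(BJ)/def2-SVP in the gas phase that comes to 32.9 kcal/mol. Beside it stands a reaction energy in electronic energy between the separate, relaxed molecules of the two sides at B3LYP-D3(BJ)/6-31G(d)//B3LYP-D3(BJ)/def2-SVP in the gas phase that comes to 34.3 kcal/mol. Next comes a reaction energy in electronic energy between the separate, relaxed molecules of the two sides at B3LYP-D3(BJ)/def2-TZVP//B3LYP-D3(BJ)/def2-SVP in the gas phase that comes to 25.7 kcal/mol. The calculation then has a reaction energy in electronic energy between the separate, relaxed molecules of the two sides at M06-2X/def2-TZVP//B3LYP-D3(BJ)/def2-SVP in the gas phase that comes to 31.7 kcal/mol. After that you find a reaction energy in electronic energy between the separate, relaxed molecules of the two sides at ωB97X-D/6-311+G(d,p)//B3LYP-D3(BJ)/def2-SVP in the gas phase that comes to 31.8 kcal/mol. The final entry is a reaction energy in electronic energy between the separate, relaxed molecules of the two sides at ωB97X-D/def2-SVP//B3LYP-D3(BJ)/def2-SVP in the gas phase that comes to 38.1 kcal/mol.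

Back to the barrier, and now level against level. Start with the two levels that keep the name of the geometry's own level and change the basis set. Set against B3LYP-D3(BJ)/def2-SVP, B3LYP-D3(BJ)/6-31G(d)//B3LYP-D3(BJ)/def2-SVP moves the barrier, counted from the reactant at its lowest located minimum, by 0.0 kcal/mol, which counts as about the same, both in electronic energy in the gas phase. And the second of these? Set against B3LYP-D3(BJ)/def2-SVP, B3LYP-D3(BJ)/def2-TZVP//B3LYP-D3(BJ)/def2-SVP lowers the barrier, counted from the reactant at its lowest located minimum, by 3.4 kcal/mol, both in electronic energy in the gas phase. Now a different name stands in front. Set against B3LYP-D3(BJ)/def2-SVP, M06-2X/def2-TZVP//B3LYP-D3(BJ)/def2-SVP raises the barrier, counted from the reactant at its lowest located minimum, by 4.0 kcal/mol, both in electronic energy in the gas phase. The remaining two levels share one name and differ in basis set. Set against B3LYP-D3(BJ)/def2-SVP, ωB97X-D/6-311+G(d,p)//B3LYP-D3(BJ)/def2-SVP raises the barrier, counted from the reactant at its lowest located minimum, by 5.5 kcal/mol, both in electronic energy in the gas phase. And the last of them? Set against B3LYP-D3(BJ)/def2-SVP, ωB97X-D/def2-SVP//B3LYP-D3(BJ)/def2-SVP raises the barrier, counted from the reactant at its lowest located minimum, by 8.7 kcal/mol, both in electronic energy in the gas phase.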